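`C/[N:5]=[N+:9](\C)[N-:2]C(=O)C(F)(F)F.C/[CH:4]=[CH:1]/CC#N>>C[N:5]1[N:9](C)[N:2](C(=O)C(F)(F)F)[C@H:4](C)[C@H:1]1CC#N`

`C/[N:5]=[N+:9](\C)[N-:2]C(=O)C(F)(F)F.CO/[CH:1]=[CH:4]/C>>CO[C@@H:1]1[N:5](C)[N:9](C)[N:2](C(=O)C(F)(F)F)[C@H:4]1C`

Each of the two reactions drawn here, read from left to right, is a 1,3-dipolar cycloaddition of an azimine to an alkene.

The azimine is the same in both reactions: a chain of three nitrogens, N5, N9 and N2. N5 carries a methyl group and is double-bonded to N9. N9, the middle atom, carries a second methyl group and the positive charge. N2 carries the negative charge and a trifluoroacetyl group. The other partner in each reaction is an open-chain alkene whose double-bonded carbons are C1 and C4, and C4 carries a methyl group in both.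

The bond changes are shared as well. Two bonds form, N5-C1 and N2-C4, and they join the ends of the nitrogen chain to the two alkene carbons. N5-N9 drops to a single bond, and C1-C4 drops to a single bond. As drawn, no bond breaks outright.

The one group that changes sits on C1, an atom that gains a bond. In the cyanomethyl member, C1 carries a methylene joined to a cyano group, which puts the cyano group one carbon away from C1. In the methoxy member, C1 carries an oxygen directly, and that oxygen carries a methyl group.

Each product is a saturated five-membered ring of three nitrogens and two carbons, running N5, N9, N2, C4, C1. N5 and N9 keep their methyl groups, N2 its trifluoroacetyl group, C4 its methyl group, and C1 the group that names the member.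

For either member a barrier is the height above the separated molecules; one set of geometries, from B3LYP-D3(BJ)/def2-SVP, serves both levels; the numbers compared are electronic energies in the gas phase; at 1.0 kcal/mol or less a gap counts as too close to call.

The barriers at M06-2X/def2-TZVP are 11.4 kcal/mol for the cyanomethyl member and 15.0 kcal/mol for the methoxy member; the cyanomethyl member's is the lower by 3.6 kcal/mol.

The cyanomethyl member's barrier stands at 9.7 kcal/mol and the methoxy member's at 13.4 kcal/mol at ωB97M-V/def2-TZVP; between the two lies a gap of 3.7 kcal/mol, the cyanomethyl member being the lower.

From M06-2X/def2-TZVP to ωB97M-V/def2-TZVP the cyanomethyl member's barrier moves by -1.7 kcal/mol and the methoxy member's by -1.6 kcal/mol; with its sign, as the methoxy member's barrier less the cyanomethyl member's, the gap reads +3.6 kcal/mol and then +3.7 kcal/mol: a move of 0.1 kcal/mol.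

With 210 pairs of 168 reactions of this class counted, the sizes of the moves have these medians: 0.5 kcal/mol for a barrier, 0.2 kcal/mol for a gap; for eight of ten gaps the move is 0.5 kcal/mol or less; of the 139 pairs with a called gap at M06-2X/def2-TZVP the order is the same at ωB97M-V/def2-TZVP for 128, the other way round for none and too close to call for 11; this pair is one of those counted.

Where a further pair of the class comes in, take the gap at M06-2X/def2-TZVP as the estimate of the gap at ωB97M-V/def2-TZVP, usually to within 0.5 kcal/mol; a single barrier is another matter: its median move, 0.5 kcal/mol, is at least twice the gap's, 0.2 kcal/mol; these numbers leave aside how near either level comes to the truth.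

For this pair the gap's move is 0.1 kcal/mol: within the 0.5 kcal/mol that covers eight cases of ten; the order of the two holds, with the cyanomethyl member the lower at M06-2X/def2-TZVP as at ωB97M-V/def2-TZVP.

How often such an estimate holds was counted on some computed cases of the class; for further cases it may hold less often.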